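`C[B:5](C)[C@H:4]1[CH:9]=[CH:1][CH:3]=[C:7]1c1cccc(C#N)c1`

A dimethylboryl group sits on C4, and a cyanophenyl group sits on the neighbouring ring carbon, C7. C4 also carries one hydrogen. Here is the step as drawn: `C[B:5](C)[C@H:4]1[CH:9]=[CH:1][CH:3]=[C:7]1c1cccc(C#N)c1>>C[B:5](C)[C@@:7]1(c2cccc(C#N)c2)[CH:4]=[CH:9][CH:1]=[CH:3]1`. The ring has five carbons. The bond B5-C4 breaks and the bond B5-C7 forms. C4-C9 rises to a double bond, and so does C3-C1. C7-C3 drops to a single bond, and so does C1-C9. The step drawn here, read from left to right, is a [1,5]-sigmatropic shift of a boryl group around a cyclopentadiene ring.

I take the direction of the step now. The forecaster reasoned that the reactant would keep the aryl ring conjugated with the ring diene. It reasoned that the product would lose this conjugation at the saturated, quaternary C7. It expected boron and aryl on one carbon to cost energy as well. The forecaster concluded that the product should lie above the reactant.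

Now the climb. The forecaster thought the empty p orbital on boron should overlap well with the diene terminus. It expected the shift to be easy, and it reasoned that the uphill balance should add to the barrier.

I commit to one zero before I quote anything. Unless something else is named, an energy here is an electronic energy at ωB97M-V/def2-TZVP on geometries from B3LYP-D3(BJ)/def2-SVP in the gas phase, and a barrier is counted from the reactant at its lowest located minimum. The calculation gives a barrier of 7.5 kcal/mol in electronic energy above the reactant at its lowest located minimum at ωB97M-V/def2-TZVP//B3LYP-D3(BJ)/def2-SVP in the gas phase. The blind forecast of 12.0 kcal/mol for the barrier in electronic energy above the reactant at its lowest located minimum at ωB97M-V/def2-TZVP//B3LYP-D3(BJ)/def2-SVP in the gas phase lies 4.5 kcal/mol over the calculated value.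

I walk through the kinds of energy, one at a time. Zero-point energy comes in, and I note a barrier of 7.4 kcal/mol in electronic energy with zero-point energy above the reactant at its lowest located minimum at ωB97M-V/def2-TZVP//B3LYP-D3(BJ)/def2-SVP in the gas phase. Enthalpy brings a barrier of 6.8 kcal/mol in enthalpy above the reactant at its lowest located minimum at ωB97M-V/def2-TZVP//B3LYP-D3(BJ)/def2-SVP in the gas phase. Free energy brings a barrier of 8.6 kcal/mol in free energy (harmonic, 1 atm) above the reactant at its lowest located minimum at ωB97M-V/def2-TZVP//B3LYP-D3(BJ)/def2-SVP in the gas phase. Treating the low modes, I arrive at a barrier of 8.2 kcal/mol in free energy (low modes after Grimme, 1 atm) above the reactant at its lowest located minimum at ωB97M-V/def2-TZVP//B3LYP-D3(BJ)/def2-SVP in the gas phase. The standard state of a free energy for a dissolved species fixes its reference concentration at a mole in every litre. On that scale the harmonic count shows a barrier of 8.6 kcal/mol in free energy (harmonic, 1 M) above the reactant at its lowest located minimum at ωB97M-V/def2-TZVP//B3LYP-D3(BJ)/def2-SVP in the gas phase. The low-mode count on that scale shows a barrier of 8.2 kcal/mol in free energy (low modes after Grimme, 1 M) above the reactant at its lowest located minimum at ωB97M-V/def2-TZVP//B3LYP-D3(BJ)/def2-SVP in the gas phase.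

Now the starting point of the count. The minimum at the reactant end of the path serves as a zero of its own, and from there I read a barrier of 7.4 kcal/mol in electronic energy above the minimum at the reactant end of the path at ωB97M-V/def2-TZVP//B3LYP-D3(BJ)/def2-SVP in the gas phase.

Where does the step lead? The path ends at a 5.6 kcal/mol reaction energy in electronic energy between the minima at the two ends of the path at ωB97M-V/def2-TZVP//B3LYP-D3(BJ)/def2-SVP in the gas phase. The separate molecules show a 5.7 kcal/mol reaction energy in electronic energy between the separate, relaxed molecules of the two sides at ωB97M-V/def2-TZVP//B3LYP-D3(BJ)/def2-SVP in the gas phase. The geometry level shows a 7.7 kcal/mol reaction energy in electronic energy between the minima at the two ends of the path at B3LYP-D3(BJ)/def2-SVP in the gas phase. The blind forecast of 4.0 kcal/mol for the reaction energy in electronic energy between the separate, relaxed molecules of the two sides at ωB97M-V/def2-TZVP//B3LYP-D3(BJ)/def2-SVP in the gas phase lies 1.7 kcal/mol under the calculated value and counts as a hit.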